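In `F[Si:6](F)(F)[CH2:5]/[CH:3]=[CH:8]/c1ccco1>>F[Si:6](F)(F)[C@@H:8](c1ccco1)[CH:3]=[CH2:5]`, the bond to be made is Si6-C8 and the bond to be broken is Si6-C5. As drawn, from left to right, this step is a 1,3-silyl shift of an allylsilane. On the left, Si6 carries three fluorine atoms and is bonded to C5, a methylene carbon. C5 is attached to C3, and C3 is joined by a double bond to C8. C8 carries one hydrogen and a furan ring, a five-membered ring with one oxygen atom, bonded through the ring carbon next to that oxygen. C5 and the furan ring stand trans across the double bond as drawn. On the right, the trifluorosilyl group stands on C8, the carbon that bears the furan ring. Si6 passes from C5 to C8 across the three-carbon chain. The C3-C8 bond drops to a single bond, and C5-C3 rises to a double bond. C5 is now the terminal methylene end of a vinyl group, and C3 is the inner carbon of that group, bearing one hydrogen. C8 in the product carries four different partners: Si6, C3, the ring carbon and one hydrogen. It is a stereocentre, drawn as a single enantiomer. The reactant has no stereocentre. Electronic energies in the gas phase are used throughout; each reaction energy is taken between the reactant and the product, each at its lowest located minimum; the geometries come from B3LYP-D3(BJ)/def2-SVP and stay the same at both levels. From B3LYP/def2-SVP to B3LYP-D3(BJ)/def2-SVP this step's reaction energy goes from 10.4 kcal/mol to 8.6 kcal/mol, a shift of -1.8 kcal/mol. Among the 227 steps counted for this class, the median shift is -2.0 kcal/mol, with eight of ten between -2.8 kcal/mol and -0.7 kcal/mol; this step is among those counted and lies inside that span. On a further step of the class, the reaction energy at B3LYP-D3(BJ)/def2-SVP is estimated as the one at B3LYP/def2-SVP less 2.0 kcal/mol, usually to within 1.3 kcal/mol, that span's farthest reach from its median; the margin tells how well the one level can stand in for the other in this class, not how accurate either is. On this step: 10.4 kcal/mol less 2.0 kcal/mol gives 8.4 kcal/mol, against 8.6 kcal/mol at B3LYP-D3(BJ)/def2-SVP, 0.2 kcal/mol away, inside the margin.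

How often such an estimate holds was counted on some computed cases of the class; for further cases it may hold less often.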